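`C[C:9]1=[C:2](c2ccccc2)[C@@H:6]2CC[C@H:1]1[C:8]2=[O:4]`

How does the barrier for losing carbon monoxide from this bridged ketone respond when the group on C2 is phenyl in one molecule and fluoro in the other?

Let us start with the drawings: `C[C:9]1=[C:2](c2ccccc2)[C@@H:6]2CC[C@H:1]1[C:8]2=[O:4]` is the phenyl member and `C[C:9]1=[C:2](F)[C@H:6]2CC[C@@H:1]1[C:8]2=[O:4]` is the fluoro member. The carbonyl carbon C8 forms the bridge between C1 and C6. C6-C8 and C1-C8 break, and C8 leaves with O4 as carbon monoxide. C2 carries the group that varies, and C2 is bonded directly to C6. On its other side stands C9, which carries a methyl group and is bonded to C1. The double bond moves in the product: C2-C9 drops to a single bond, C6-C2 rises to a double bond, and C9-C1 rises to a double bond as well, while C8-O4 rises to a triple bond in carbon monoxide. So the varied group sits on an atom that keeps all its neighbours, inside the diene that forms, and next to a carbon that parts from C8.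

What would one expect from that? The forecaster reasoned that a phenyl ring on C2 would share in the delocalization growing as C2 joins the diene. That sharing should lower the barrier relative to a small group. The forecaster thought fluorine would have no such conjugation to offer and would act close to a neutral group. The forecaster expected the phenyl member to have the lower barrier and guessed a definite gap between the two members.

To compare the two we need energies, and barriers are counted from the reactant at its lowest located minimum; unless something else is named they are given in electronic energy, in the gas phase, at ωB97M-V/def2-TZVP//B3LYP-D3(BJ)/def2-SVP. Take the order of the members. The blind forecast that the phenyl member would have the lower barrier does not hold: the barrier in electronic energy above the reactant at its lowest located minimum at ωB97M-V/def2-TZVP//B3LYP-D3(BJ)/def2-SVP in the gas phase for the fluoro member, 37.2 kcal/mol, is lower than that for the phenyl member, 39.6 kcal/mol. The size of the gap comes next. The blind forecast of 2.0 kcal/mol for the gap by which the phenyl member would lie below the other, both barriers taken in electronic energy above the reactant at its lowest located minimum at ωB97M-V/def2-TZVP//B3LYP-D3(BJ)/def2-SVP in the gas phase, came out 4.4 kcal/mol too large. Going from phenyl to fluoro, the barrier in electronic energy above the reactant at its lowest located minimum at ωB97M-V/def2-TZVP//B3LYP-D3(BJ)/def2-SVP in the gas phase of the fluoro member lies 2.4 kcal/mol below that of the phenyl member. Beside this, the barrier in electronic energy above the reactant at its lowest located minimum at B3LYP-D3(BJ)/def2-SVP in the gas phase for the fluoro member, 34.0 kcal/mol, is lower than that for the phenyl member, 36.6 kcal/mol.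

Now look at each transition state, one bond at a time. The group stands on C2, and C2 is bonded to C6. The bond to ask about next is C6-C8. C6-C8 at the transition state of the fluoro member, 2.16 Å, is longer than that bond at the transition state of the phenyl member, 2.04 Å. The other bond to the carbonyl carbon is C1-C8, at the carbon joined to C9. C1-C8 at the transition state of the fluoro member, 2.01 Å, is shorter than that bond at the transition state of the phenyl member, 2.16 Å. Within the phenyl member, C6-C8 at the transition state of the phenyl member, 2.04 Å, is shorter than C1-C8, 2.16 Å. In the fluoro member, C6-C8 at the transition state of the fluoro member, 2.16 Å, is longer than C1-C8, 2.01 Å.

What of the position on the path? The transition state is central in both members. The bond orders are of Wiberg's kind, in the IAO basis, at B3LYP-D3(BJ)/def2-SVP. On progress and evenness, the two members are about the same in the mean share of their change in bond order that the two breaking bonds have made and the synchronicity, all at the transition state. Where the step ends is the remaining question, and the reaction energy in electronic energy between the separate, relaxed molecules of the two sides at ωB97M-V/def2-TZVP//B3LYP-D3(BJ)/def2-SVP in the gas phase for the fluoro member, 5.6 kcal/mol, is lower than that for the phenyl member, 10.3 kcal/mol.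

How does the C6-C8 distance at the transition state go with the barrier in this pair?

In this pair the lower barrier in electronic energy above the reactant at its lowest located minimum at ωB97M-V/def2-TZVP//B3LYP-D3(BJ)/def2-SVP in the gas phase goes with the longer C6-C8 distance at the transition state.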